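What happens when this nitrile ylide meets this alkyne, how high is the barrier, and where does the transition state lie?

Let us start at the reactant end of the path, with the two molecules as drawn: `CC[C:6]#[N+:3][CH2-:8].CN(C)C(=O)C[C:9]#[CH:1]>>CC[C:6]1=[N:3][CH2:8][C:9](CC(=O)N(C)C)=[CH:1]1`. The step drawn here, read from left to right, is a 1,3-dipolar cycloaddition of a nitrile ylide to an alkyne.

Take the left partner, `[CH2-:8][N+:3]#[C:6]CC`, atom by atom. An ethyl group stands on C6, C6 is triple-bonded to N3, and N3 carries a formal positive charge. N3 is also joined to C8, a methylene end with a formal negative charge. The right partner, `[CH:1]#[C:9]CC(=O)N(C)C`, holds its triple bond between C9 and C1. C1 carries one hydrogen. C9 is joined to a methylene group, and that methylene group leads to the dimethylamide group.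

Now the right side of the arrow: `CC[C:6]1=[N:3][CH2:8][C:9](CC(=O)N(C)C)=[CH:1]1`. Its ring has five members, one of them nitrogen. Reading round the labelled drawing, N3 is joined to C6 and C8, C6 to C1, C1 to C9, and C9 to C8. Two bonds form, C6-C1 and C8-C9. In the drawing, C1-C9 and C6-N3 are each triple on the left and double on the right. The ethyl group stays on C6, and the side chain with the dimethylamide group stays on C9.

These structures leave three matters open: the place of the transition state, the height of the barrier, and how far the forming bonds have come there.

Two conventions come next. Energies are given in electronic energy at B3LYP-D3(BJ)/def2-SVP in the gas phase and a barrier is counted from the complex of the two partners, unless something else is named. Bond orders are Wiberg bond orders in the IAO basis and charges are IAO charges. Along the path the bonds change in one stage.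

Keep your eye on two pairs of atoms, C6 with C1 and C8 with C9. 3% into the stretch of the path in which the bonds change, the electronic energy at B3LYP-D3(BJ)/def2-SVP in the gas phase stands at 6.6 kcal/mol above the complex of the two partners; C6-C1 is 2.67 Å long (bond order 0.07), C8-C9 is 2.88 Å long (0.06).

Where does the transition state lie? The transition state comes at 28% of the stretch of the path in which the bonds change. How high does it stand? The calculation gives a 9.6 kcal/mol barrier at B3LYP-D3(BJ)/def2-SVP in the gas phase, in electronic energy, above the complex of the two partners. Beside that barrier stands an 11.0 kcal/mol barrier at ωB97M-V/def2-TZVP//B3LYP-D3(BJ)/def2-SVP in the gas phase, in electronic energy, above the complex of the two partners. How far have the two forming bonds come at that point? At the transition state the two forming bonds stand, on average, at 19% of their change in bond order; under 40% counts as early and over 60% as late, so it is early; the per cent of the stretch measures something else, the place on the way.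

Now return to C6 and C1, and to C8 and C9. 75% into the stretch of the path in which the bonds change, the electronic energy at B3LYP-D3(BJ)/def2-SVP in the gas phase stands at 32.2 kcal/mol below the complex of the two partners; C6-C1 is 1.97 Å long (bond order 0.80), C8-C9 is 1.81 Å long (0.84). From the point at 75% of that stretch the energy has 56.5 kcal/mol yet to fall to the minimum at the product end of the path. The calculation finds a reaction energy of -88.7 kcal/mol at B3LYP-D3(BJ)/def2-SVP in the gas phase, in electronic energy, between the minima at the two ends of the path.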